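Look at the two molecules on the board, `COC(=O)[C:8]1=[C:3](C)[CH2:9][S:1](=O)(=O)[CH2:5]1` and `CO[C:8]1=[C:3](C)[CH2:9][S:1](=O)(=O)[CH2:5]1`. Each is a ring of five atoms. S1 carries two oxygens and is joined to two methylene carbons, C5 and C9. C3 and C8 share the ring double bond, and C3 carries a methyl group in both members. C8 carries the group that varies: methoxycarbonyl in one member, methoxy in the other.

What happens in the step? C9-S1 and C5-S1 break and sulfur dioxide leaves. C9-C3 and C8-C5 each rise to a double bond, and C3-C8 drops to a single bond. So the varied group sits on a reacting atom. C5 is joined directly to C8, and C9 is reached through C3.

That leaves you with three questions. What does the swap do to the barrier? Do the two breaking bonds respond alike? What happens to the charges on the atoms involved?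

Start with the energies: unless something else is named, an energy here is an electronic energy at ωB97M-V/def2-TZVP on geometries from B3LYP-D3(BJ)/def2-SVP in the gas phase, and a barrier is counted from the reactant at its lowest located minimum. In the calculation, from the methoxy member to the methoxycarbonyl member the barrier in electronic energy above the reactant at its lowest located minimum at ωB97M-V/def2-TZVP//B3LYP-D3(BJ)/def2-SVP in the gas phase goes up by 4.7 kcal/mol, from 31.4 kcal/mol to 36.1 kcal/mol.

Now turn to the transition states. Here the bond orders are of Wiberg's kind, in the IAO basis and the charges are IAO charges, at B3LYP-D3(BJ)/def2-SVP. Take C5-S1, whose carbon is joined directly to C8. How far has it come? The share of its change in bond order that C5-S1 has made at the transition state of the methoxy member, 36%, is smaller than that at the transition state of the methoxycarbonyl member, 59%. Now for C9-S1, reached through C3: the share of its change in bond order that C9-S1 has made at the transition state of the methoxy member, 57%, and that at the transition state of the methoxycarbonyl member, 57%, are about the same. Within the ester member, C5-S1 and C9-S1 are about equally far along at the transition state of the methoxycarbonyl member. As for the position along the path, the transition state is central in both members.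

What about the charges on the two carbons? At C5, the charge on C5 at the transition state of the methoxycarbonyl member, -0.29 e, is more positive than that at the transition state of the methoxy member, -0.42 e. At C9, the charge on C9 at the transition state of the methoxycarbonyl member, -0.34 e, is more negative than that at the transition state of the methoxy member, -0.31 e.

Where does the step end? The reaction energy in electronic energy between the separate, relaxed molecules of the two sides at ωB97M-V/def2-TZVP//B3LYP-D3(BJ)/def2-SVP in the gas phase for the methoxy member, 14.5 kcal/mol, is lower than that for the methoxycarbonyl member, 21.9 kcal/mol.

And what about the sulfur atom? The charge on S1 at the transition state of the methoxy member, 1.56 e, is more positive than that at the transition state of the methoxycarbonyl member, 1.51 e.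

Does the charge on S1 go along with the barrier here?

In this pair the lower barrier in electronic energy above the reactant at its lowest located minimum at ωB97M-V/def2-TZVP//B3LYP-D3(BJ)/def2-SVP in the gas phase goes with the more positive charge on S1 at the transition state.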